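In the sulfide `C1CC[S:4]C1` the sulfur S4 sits in a ring between two methylene groups. That ring is saturated and has five members. In the alkyl halide `CCC[CH2:8][Br:9]` the methylene carbon C8 carries Br9 and a propyl chain. The step as drawn is `C1CC[S:4]C1.CCC[CH2:8][Br:9]>>CCC[CH2:8][S+:4]1CCCC1.[Br-:9]`. On the right, S4 bears a formal positive charge and three carbons, one of them C8, and Br9 stands alone as an anion. Two bonds change: S4-C8 forms and C8-Br9 breaks. As drawn, from left to right, this step is a bimolecular alkylation of a sulfide by an alkyl halide to a sulfonium salt.

What would one expect from these structures alone? The forecaster reasoned that charge separation would develop along the path, since a neutral sulfur would end as a cation beside a bromide anion. It concluded that the transition state would be central. The forecaster thought the two bond changes would be coupled, with bromine receding as sulfur came in. It expected one smooth stage with no intermediate. The forecaster judged C8-Br9 to be long and soft, and it expected that bond to change before S4-C8. The forecaster assumed a weakly held complex and some cost for separating charges, even in the polar medium. It guessed its figure for the barrier from these two.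

Now follow the path from the reactant end. The level is B3LYP-D3(BJ)/ma-def2-SVP (with p functions on hydrogen) in a conductor-like polarizable continuum model of acetonitrile and the energies are given in electronic energy, unless something else is named; a barrier is counted from the complex of the two partners; the geometries were optimised in that medium too. The charges are IAO charges and the bond orders are of Wiberg's kind, in the IAO basis. Around C8, watch S4 and Br9: at 25% of the stretch of the path in which the bonds change the electronic energy at B3LYP-D3(BJ)/ma-def2-SVP (with p functions on hydrogen) in a conductor-like polarizable continuum model of acetonitrile is 11.1 kcal/mol above the complex of the two partners, with S4-C8 at 2.77 Å (bond order 0.15), C8-Br9 at 2.33 Å (0.70).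

Where does the transition state lie? The transition state lies at 46% of the stretch of the path in which the bonds change. The blind forecast that the transition state would be central holds: judged by how far the bond changes have come, the transition state is central.

How high does the path reach? The calculation gives a 13.8 kcal/mol barrier in electronic energy above the complex of the two partners at B3LYP-D3(BJ)/ma-def2-SVP (with p functions on hydrogen) in a conductor-like polarizable continuum model of acetonitrile. Beside it stands a 19.4 kcal/mol barrier in electronic energy above the complex of the two partners at ωB97M-V/def2-TZVP//B3LYP-D3(BJ)/ma-def2-SVP (with p functions on hydrogen) in a conductor-like polarizable continuum model of acetonitrile. As to the height, the blind forecast of 21.0 kcal/mol for the barrier in electronic energy above the complex of the two partners at B3LYP-D3(BJ)/ma-def2-SVP (with p functions on hydrogen) in a conductor-like polarizable continuum model of acetonitrile was 7.2 kcal/mol too high.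

Where along the path does each bond reach the middle of its change? S4-C8 reaches half of its change at 56% of the stretch of the path in which the bonds change, and C8-Br9 reaches half of its change at 44% of that stretch. On the sequence, the blind forecast that C8-Br9 would change before S4-C8 along the path has the numbers leaning in its favour: they put C8-Br9 ahead, though not by enough on every measure for a firm call.

And the shape of the path? The forecast that the path would run in one stage holds: along the path the bonds change in one stage.

For S4-C8 and C8-Br9 again, at 95% of the stretch of the path in which the bonds change the electronic energy at B3LYP-D3(BJ)/ma-def2-SVP (with p functions on hydrogen) in a conductor-like polarizable continuum model of acetonitrile is 0.6 kcal/mol below the complex of the two partners, with S4-C8 at 2.01 Å (bond order 0.86), C8-Br9 at 2.99 Å (0.05).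

The point at 95% of that stretch is not the path's end: its energy stands 11.3 kcal/mol above the minimum at the product end of the path. The step has a -11.9 kcal/mol reaction energy in electronic energy between the minima at the two ends of the path at B3LYP-D3(BJ)/ma-def2-SVP (with p functions on hydrogen) in a conductor-like polarizable continuum model of acetonitrile.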